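The forecaster thought at once of a cycloaddition in which a four-carbon chain closes onto a double bond. The drawn structures allow that reading. In `Br/[CH:8]=[CH:7]/[CH:9]=[CH2:6].CN1C(=O)[CH:5]=[CH:2]C1=O>>CN1C(=O)[C@H:5]2[CH2:6][CH:9]=[CH:7][C@@H:8](Br)[C@H:2]2C1=O` the chain runs C6, C9, C7, C8, with bromine on C8, and the other molecule is a five-membered imide ring that carries a methyl group on nitrogen and holds the double bond C5-C2 between its two carbonyl groups. To fix the names: partner A is `[CH2:6]=[CH:9]/[CH:7]=[CH:8]/Br`, which bears C6, C7, C8 and C9, and partner B is `CN1C(=O)[CH:5]=[CH:2]C1=O`, which bears C2 and C5. C6-C5 forms and C8-C2 forms, and a new six-membered carbon ring stands in the product `CN1C(=O)[C@@H]2[C@H](Br)C=CC[C@@H]2C1=O`.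

How high should the barrier be? The forecaster reasoned that the two carbonyl groups beside C5-C2 would make that double bond hungry for electrons and would bring the barrier down. It reasoned further that bromine on C8 would dampen the four-carbon chain somewhat, so that the barrier should stay above that of the chain without a halogen.

How long should the two new bonds be at the saddle point? The forecaster argued that the imide is symmetric, so that any unevenness should come from the bromine alone. It expected the unsubstituted end C6 to be the more nucleophilic terminus. The bond at the bromine-bearing end was therefore expected to be the longer of the two, with the difference expected to stay small.

Where on the path should the saddle point lie? The forecaster reasoned that bonds still long and a strong release of energy should go with an early transition state.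

Now the calculation, beginning with the geometry. The path found is the endo one, and the reacting atoms form a ring of six atoms at the saddle point, which carries a single imaginary frequency of 441i cm-1. The optimised saddle point has C6-C5 measuring 2.18 Å at the transition state. For this bond, the forecast of 2.22 Å for C6-C5 came out 0.04 Å too long, which counts as a hit.

The other new bond joins the bromine-bearing carbon to the imide. Here the structure shows C8-C2 measuring 2.35 Å. The forecast of 2.32 Å for C8-C2 came out 0.03 Å too short, which counts as a hit.

What moves in the imaginary mode? Within it, of the stretching of the two forming bonds in the imaginary mode, C6-C5 makes up 57%, and of the stretching of the two forming bonds in the imaginary mode, C8-C2 makes up 43%.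

The energies need a convention: what follows is electronic energy at ωB97X-D/def2-TZVP on geometries from B3LYP-D3(BJ)/def2-SVP in the gas phase wherever nothing else is named, with each barrier counted from the separated molecules. How much does the choice of method matter for the height of the barrier? With the saddle point and the minima on both sides kept as optimised at B3LYP-D3(BJ)/def2-SVP, the barrier in electronic energy above the separated molecules in the gas phase comes to 6.2 kcal/mol at B3LYP-D3(BJ)/def2-SVP, 9.3 kcal/mol at M06-2X/6-31G(d), 12.6 kcal/mol at M06-2X/def2-TZVP, 13.2 kcal/mol at ωB97M-V/def2-TZVP and 15.2 kcal/mol at ωB97X-D/def2-TZVP. On the height of the barrier, the blind forecast of 15.0 kcal/mol for the barrier in electronic energy above the separated molecules at ωB97X-D/def2-TZVP//B3LYP-D3(BJ)/def2-SVP in the gas phase came out 0.2 kcal/mol too low, which counts as a hit. The far side of the path lies at a reaction energy in electronic energy between the separate, relaxed molecules of the two sides at ωB97X-D/def2-TZVP//B3LYP-D3(BJ)/def2-SVP in the gas phase that comes to -48.1 kcal/mol.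

What makes up the barrier at the level of the geometry? In the split into distortion and interaction, the 18.0 kcal/mol of electronic energy to distort partner A, the 8.4 kcal/mol of electronic energy to distort partner B and the electronic interaction energy of -20.2 kcal/mol between them add up to the barrier of 6.2 kcal/mol in electronic energy above the separated molecules at B3LYP-D3(BJ)/def2-SVP in the gas phase.

Which way does charge flow between the two molecules? A word on definitions comes in here: charges are IAO charges and bond orders are Wiberg bond orders in the IAO basis, at B3LYP-D3(BJ)/def2-SVP. By that count, partner A has given up 0.13 e of charge at the transition state. The orbital energies can be set beside this: the gap from the HOMO of partner A to the LUMO of partner B at B3LYP-D3(BJ)/def2-SVP, 3.7 eV, is smaller than the gap from the HOMO of partner B to the LUMO of partner A at B3LYP-D3(BJ)/def2-SVP, 6.2 eV.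

How far have the bonds come at the saddle point? The computed bond orders say that C6-C5 has covered 37% of the way to its product bond order at the transition state and that C8-C2 has covered 28% of the way to its product bond order. Within the chain the calculation finds a bond order of 1.38 for C9-C7, and the imide double bond shows a bond order of 1.46 for C5-C2. Over the two new bonds, on average the two forming bonds stand at 33% of their change in bond order. As to the place of the saddle point on the path, the blind forecast that the transition state would be early holds: the transition state is early.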